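Start with what sits around the reacting atoms. In `Cl[C:5]#[N+:6][O-:7]` the carbon C5 carries a chlorine and is joined to N6, which bears the positive formal charge, and N6 is joined to O7, which bears the negative one. In `COC(=O)[C:8](OC(C)=O)=[CH2:4]` the alkene carbon C8 holds two groups, a methyl ester and an acetoxy group, while C4 is a plain methylene end. The product `COC(=O)[C@:8]1(OC(C)=O)[C:5](Cl)=[N:6][O:7][CH2:4]1` is a ring of five atoms as drawn. Two new bonds close it: C5-C8 forms and O7-C4 forms. C8-C4 drops to a single bond, and C5-N6 drops from a triple to a double bond. At the saddle point the reacting atoms form a ring of five atoms, with the carbonyl group of the methyl ester turned s-cis to the reacting C8-C4 double bond.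

How high is the climb to that saddle point, and from which starting point is it counted? Does the answer depend on the method used for the energy?

A convention comes before any energy: energies are given in electronic energy at ωB97M-V/def2-TZVP//B3LYP-D3(BJ)/def2-SVP in the gas phase, unless something else is named, and a barrier is counted from the separated molecules. On that footing the calculation gives a barrier of 9.8 kcal/mol in electronic energy above the separated molecules at ωB97M-V/def2-TZVP//B3LYP-D3(BJ)/def2-SVP in the gas phase.

There is a second place to count from. For the same saddle point the computed result is then a barrier of 13.4 kcal/mol in electronic energy above the complex of the two partners at ωB97M-V/def2-TZVP//B3LYP-D3(BJ)/def2-SVP in the gas phase.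

Next, the method. The geometries stay as they are and only the energy is evaluated again. Computed this way, on the geometries optimised at B3LYP-D3(BJ)/def2-SVP, the saddle point's and those of the minima on both sides, the barrier in electronic energy above the separated molecules in the gas phase comes to 5.1 kcal/mol at B3LYP-D3(BJ)/def2-SVP, 10.5 kcal/mol at B3LYP/6-31G(d), 7.8 kcal/mol at B3LYP-D3(BJ)/def2-TZVP, 5.7 kcal/mol at PBE0-D3(BJ)/def2-SVP and 9.8 kcal/mol at ωB97M-V/def2-TZVP.

Each of the other methods can be set against the one that produced the geometries. For the bare functional with the older basis, in electronic energy in the gas phase, the change from B3LYP-D3(BJ)/def2-SVP to B3LYP/6-31G(d)//B3LYP-D3(BJ)/def2-SVP raises the barrier, counted from the separated molecules, by 5.5 kcal/mol. With the same functional and another basis, in electronic energy in the gas phase, the change from B3LYP-D3(BJ)/def2-SVP to B3LYP-D3(BJ)/def2-TZVP//B3LYP-D3(BJ)/def2-SVP raises the barrier, counted from the separated molecules, by 2.7 kcal/mol. With the other functional, in electronic energy in the gas phase, the change from B3LYP-D3(BJ)/def2-SVP to PBE0-D3(BJ)/def2-SVP//B3LYP-D3(BJ)/def2-SVP moves the barrier, counted from the separated molecules, by 0.7 kcal/mol, which counts as about the same.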